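`C1CC1[S-:9].C[S:6][S:4]C1CCCC1`

Notes to self on one exchange at sulfur. Two bonds to track: S9-S6 forms and S6-S4 breaks. Every carbon-sulfur bond and every ring stays as drawn, and only the sulfur-sulfur connections change.

The reaction as drawn is `C1CC1[S-:9].C[S:6][S:4]C1CCCC1>>C[S:6][S:9]C1CC1.C1CCC([S-:4])C1`.

The step drawn here, read from left to right, is a thiol-disulfide exchange, in which a thiolate attacks one sulfur of a disulfide and the other sulfur leaves as a thiolate. This calculation treats one thiolate anion and one disulfide in a continuum model of the solvent, with no explicit solvent molecule and with no thiol or added base.

Reading the left side: S9 carries the negative charge and hangs on a three-membered carbon ring. S6 and S4 are joined to each other. S6 also holds a methyl group, and S4 holds a five-membered carbon ring.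

Reading the right side: S9 is now bonded to S6, so the new disulfide has the methyl group on one sulfur and the three-membered ring on the other. The negative charge now stands on S4, which keeps its five-membered ring.

Bookkeeping for later: twelve heavy atoms on each side, with one net negative charge on each side. S9 goes from one bond to two, and S4 goes from two bonds to one. S6 has two bonds in both drawings, with the methyl carbon as its fixed neighbour and the sulfur neighbour swapped. So S9, S6 and S4 are the three atoms to watch, and the rest of the drawing is spectator connectivity.

Conventions next. Here the level is B3LYP-D3(BJ)/ma-def2-SVP (with p functions on hydrogen) in a conductor-like polarizable continuum model of water, energies are told in electronic energy and a barrier is measured from the complex of the two partners, save where something else is named; the geometries were optimised in that medium too. Bond orders are Wiberg bond orders in the IAO basis and charges are IAO charges. The path runs in two stages through a single transition state, with no minimum between them.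

Look at S9 and S6, the pair that has to bond, and at S6-S4, the bond that has to go: at 25% of the stretch of the path in which the bonds change, the electronic energy at B3LYP-D3(BJ)/ma-def2-SVP (with p functions on hydrogen) in a conductor-like polarizable continuum model of water is 4.3 kcal/mol above the complex of the two partners, with S9-S6 at 2.95 Å (bond order 0.14), S6-S4 at 2.17 Å (0.86).

Where does the transition state lie? The transition state is reached at 52% of the stretch of the path in which the bonds change.

What do S9-S6 and S6-S4 look like at that saddle point? At 52% of the stretch of the path in which the bonds change, the electronic energy at B3LYP-D3(BJ)/ma-def2-SVP (with p functions on hydrogen) in a conductor-like polarizable continuum model of water is 7.4 kcal/mol above the complex of the two partners, with S9-S6 at 2.46 Å (bond order 0.52), S6-S4 at 2.56 Å (0.45).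

How far have these two bonds come overall? Early or late is judged here by the bond orders: on average the two forming and breaking bonds have come 54% of their way at the transition state (early under 40%, late over 60%), which makes it central; the place on the way, in per cent of the stretch, is a second measure.

How high is the saddle point? The calculation gives a 7.4 kcal/mol barrier in electronic energy above the complex of the two partners at B3LYP-D3(BJ)/ma-def2-SVP (with p functions on hydrogen) in a conductor-like polarizable continuum model of water. Right beside it, the same transition state carries a 15.1 kcal/mol barrier in electronic energy above the complex of the two partners at ωB97M-V/def2-TZVP//B3LYP-D3(BJ)/ma-def2-SVP (with p functions on hydrogen) in a conductor-like polarizable continuum model of water.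

Then S9-S6 and S6-S4 once more, on the other side of the transition state: at 99% of the stretch of the path in which the bonds change, the electronic energy at B3LYP-D3(BJ)/ma-def2-SVP (with p functions on hydrogen) in a conductor-like polarizable continuum model of water is 4.1 kcal/mol above the complex of the two partners, with S9-S6 at 2.12 Å (bond order 0.93), S6-S4 at 3.36 Å (0.06).

In the calculation, the step as drawn has a reaction energy that comes to 2.8 kcal/mol in electronic energy between the minima at the two ends of the path at B3LYP-D3(BJ)/ma-def2-SVP (with p functions on hydrogen) in a conductor-like polarizable continuum model of water.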